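`COC(=O)C[C:2]1=[CH:5][C@@H:7]2O[C@H:3]1[CH:1]=[CH:6]2`

Start from the drawing. The ester group hangs on a methylene attached to C2, and C2 carries a double bond to C5. C3 and C7 are the bridgeheads: C3 is bonded to C2, C7 to C5, and one oxygen links the two. The other bridge is C1 and C6, joined by a double bond, with C1 on C3 and C6 on C7. The whole step as drawn: `COC(=O)C[C:2]1=[CH:5][C@@H:7]2O[C@H:3]1[CH:1]=[CH:6]2>>COC(=O)C[c:2]1[cH:5][cH:7]o[cH:3]1.[CH:6]#[CH:1]`. The step drawn here, read from left to right, is a retro-Diels-Alder loss of an alkyne from a 7-oxanorbornadiene to a furan. C3-C1 and C7-C6 break, the oxygen stays in the five-membered ring of the product, and C1 and C6 leave as acetylene.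

How high is the climb? The forecaster reasoned that the methylene with its ester would have only a small effect on the barrier. It argued that the bridging oxygen would be the main electronic actor. The lone pair on that oxygen was thought to feed the forming furan and let the saddle point share in that stabilisation. Two strong sigma bonds would still have to break against the pull of the forming ring, and the forecaster expected that cost to dominate.

For the overall energy, it thought the reactant would release energy on opening and the furan would add stabilisation. Acetylene was thought to give back less through its triple bond than the two sigma bonds cost. The forecaster concluded that the fragmentation would be close to thermoneutral, slightly uphill.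

On to the calculation. The level is ωB97M-V/def2-TZVP//B3LYP-D3(BJ)/def2-SVP in the gas phase and the energies are given in electronic energy, unless something else is named; a barrier is counted from the reactant at its lowest located minimum. The calculation arrives at a 41.3 kcal/mol barrier in electronic energy above the reactant at its lowest located minimum at ωB97M-V/def2-TZVP//B3LYP-D3(BJ)/def2-SVP in the gas phase. The blind forecast of 31.0 kcal/mol for the barrier in electronic energy above the reactant at its lowest located minimum at ωB97M-V/def2-TZVP//B3LYP-D3(BJ)/def2-SVP in the gas phase lies 10.3 kcal/mol under the calculated value.

The minimum at the reactant end of the path is a starting point of its own, and from it the climb comes to a 41.3 kcal/mol barrier in electronic energy above the minimum at the reactant end of the path at ωB97M-V/def2-TZVP//B3LYP-D3(BJ)/def2-SVP in the gas phase.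

Now the same structures under other functionals and basis sets. With the saddle point and the minima on both sides kept as optimised at B3LYP-D3(BJ)/def2-SVP, the barrier in electronic energy above the reactant at its lowest located minimum in the gas phase comes to 36.3 kcal/mol at B3LYP-D3(BJ)/def2-SVP, 43.2 kcal/mol at ωB97X-D/def2-SVP, 41.8 kcal/mol at ωB97X-D/def2-TZVP and 41.3 kcal/mol at ωB97M-V/def2-TZVP. Each of the first two steps away from the geometry's own level also has a shift to note. Set against B3LYP-D3(BJ)/def2-SVP, ωB97X-D/def2-SVP//B3LYP-D3(BJ)/def2-SVP raises the barrier, counted from the reactant at its lowest located minimum, by 6.9 kcal/mol, both in electronic energy in the gas phase. With the other basis set, set against B3LYP-D3(BJ)/def2-SVP, ωB97X-D/def2-TZVP//B3LYP-D3(BJ)/def2-SVP raises the barrier, counted from the reactant at its lowest located minimum, by 5.5 kcal/mol, both in electronic energy in the gas phase.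

Solvent models come last. Going from the gas phase to a conductor-like polarizable continuum model of acetonitrile at B3LYP-D3(BJ)/def2-SVP, in electronic energy, moves the barrier, counted from the reactant at its lowest located minimum, by 0.4 kcal/mol, which counts as about the same, and going from the gas phase to the SMD (solvation model based on density) continuum model of acetonitrile at B3LYP-D3(BJ)/def2-SVP, in electronic energy, raises the barrier, counted from the reactant at its lowest located minimum, by 1.2 kcal/mol. The second solvent comes next: going from the gas phase to a conductor-like polarizable continuum model of toluene at B3LYP-D3(BJ)/def2-SVP, in electronic energy, moves the barrier, counted from the reactant at its lowest located minimum, by 0.2 kcal/mol, which counts as about the same, and going from the gas phase to the SMD (solvation model based on density) continuum model of toluene at B3LYP-D3(BJ)/def2-SVP, in electronic energy, raises the barrier, counted from the reactant at its lowest located minimum, by 1.4 kcal/mol.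

Now where the step leads. The geometry's own level has a reaction energy of 10.1 kcal/mol in electronic energy between the minima at the two ends of the path at B3LYP-D3(BJ)/def2-SVP in the gas phase. The path ends on a reaction energy of 13.2 kcal/mol in electronic energy between the minima at the two ends of the path at ωB97M-V/def2-TZVP//B3LYP-D3(BJ)/def2-SVP in the gas phase. The fragments apart show a reaction energy of 17.2 kcal/mol in electronic energy between the separate, relaxed molecules of the two sides at ωB97M-V/def2-TZVP//B3LYP-D3(BJ)/def2-SVP in the gas phase. The blind forecast of 3.0 kcal/mol for the reaction energy in electronic energy between the separate, relaxed molecules of the two sides at ωB97M-V/def2-TZVP//B3LYP-D3(BJ)/def2-SVP in the gas phase lies 14.2 kcal/mol under the calculated value.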